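Let us put on the board what the forecaster could see, and what not. It had the two drawn structures, the list of changing bonds, the level and the medium; it had no number of the calculation. The reactant is `C[CH:6]1[CH2:5][C:3]1(C)[CH:1]=O`, a three-membered ring of C3, C5 and C6. C3 bears a methyl group and the formyl carbon C1, and C6 bears a methyl group. The product is `C/[CH:6]=[C:3](/C)[CH2:5][CH:1]=O`, an open chain. Between the two pictures C6-C5 breaks, C3-C1 breaks and C5-C1 forms, while C3-C6 rises to a double bond. The reacting atoms C1, C3, C5 and C6 form a ring of four atoms at the saddle point.

Now the reasoning from the structures alone. The forecaster pictured a shift of the formyl group coupled to the opening of the ring, with unpaired density expected on C6 and C5. It reasoned that the ring bond would stretch first, so that it should be essentially broken at the saddle point. The forecaster thought that the methyl groups and the formyl group would stabilise the developing radical centres. It reasoned that the formyl carbon could bind partly to both of its neighbours at once, so that the bond it gives up should be stretched but partly intact. The forecaster argued that breaking a carbon-carbon single bond with only partial compensation would be costly, and on this it based its expected barrier. With one bond largely gone and the other partly broken, the forecaster judged that the transition state should be central.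

We turn to the geometry of the saddle point, where the calculation gives 1.56 Å for C5-C1 and 1.62 Å for C3-C1 and 2.12 Å for C6-C5 at the transition state. For the language of bonding we need a convention: by bond order is meant the Wiberg bond order in the IAO basis, by charge the IAO charge, at B3LYP-D3(BJ)/def2-SVP on the data set's geometries. On these terms the calculation gives C6-C5 with a bond order of 0.40 at the transition state and C3-C1 with a bond order of 0.74. The new bond appears as C5-C1 with a bond order of 0.83, and the ring bond that remains as C3-C6 with a bond order of 1.36. On how much each has changed: C5-C1 has made 84% of its change in bond order, and C3-C1 has made 25% of its change in bond order. For the ring bond, C6-C5 has made 60% of its change in bond order. Over the set, the three forming and breaking bonds have made 56% of their change in bond order on average.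

Next we ask how high the saddle point stands, and for that we fix the bookkeeping: barriers are counted from the reactant as the data set optimised it on its own; unless something else is named they are given in electronic energy, in the gas phase, at B3LYP-D3/TZVP. The saddle point and the energies, at B3LYP-D3/TZVP, come from the RGD1 data set, which assigned the saddle point to this reaction with a trained classifier and reports no path followed from it at a DFT level; ours, on the data set's geometries, are the bond orders and charges, at B3LYP-D3(BJ)/def2-SVP. The calculation gives a barrier in electronic energy at B3LYP-D3/TZVP in the gas phase (above the reactant as the data set optimised it on its own) that comes to 72.5 kcal/mol. Between the two sides it gives a -5.5 kcal/mol reaction energy in electronic energy at B3LYP-D3/TZVP in the gas phase (between the molecules of the two sides, each as the data set optimised it on its own). For the way back it gives a reverse barrier of 78.0 kcal/mol in electronic energy at B3LYP-D3/TZVP in the gas phase (above the product as the data set optimised it on its own).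

Now the verdicts, item by item. On the barrier: the blind forecast of 55.0 kcal/mol for the barrier in electronic energy at B3LYP-D3/TZVP in the gas phase (above the reactant as the data set optimised it on its own) was 17.5 kcal/mol too low. On the bond to the formyl carbon: the blind forecast of 2.05 Å for C3-C1 at the transition state was 0.43 Å too long. On the ring bond: the forecast of 2.35 Å for C6-C5 was 0.23 Å too long. On the look of the transition state: the blind forecast that the transition state would be central holds: the transition state is central.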